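`[H]/N=[C:6]1\[O:5][CH2:4][C@@H:1]1N`

As drawn, the reactant is a four-membered ring of C1, C4, O5 and C6 in which an amino group and one hydrogen sit on C1, two hydrogens make C4 a methylene carbon, and C6 carries an exocyclic imine group whose nitrogen bears one hydrogen: `[H]/N=[C:6]1\[O:5][CH2:4][C@@H:1]1N>>[O:5]=[CH2:4].N=[C:6]=[CH:1]N`. A carbon-carbon bond breaks, a carbon-oxygen bond breaks, a carbon-carbon single bond becomes a double bond and a carbon-oxygen single bond becomes a double bond: this step and the other members of its class, steps that start from one molecule, taken from two public data sets and computed anew, share this pattern of bonds. For the class it counts which bonds change and which of them share an atom, nothing else in the molecule; no member has more than 9 non-hydrogen atoms. O5 is the one heteroatom in the ring, bonded to C4 and to C6. C1 is the stereocentre of the drawing, joined to C4, to C6, to the amino nitrogen and to its hydrogen. C6 bears no hydrogen: its neighbours are O5, C1 and the imine nitrogen. Two ring bonds break, C1-C4 and O5-C6, and these two share no atom. C1-C6 rises to a double bond, and C4-O5 rises to a double bond. At the saddle point the reacting atoms form a ring of four atoms. The step gives two molecules. One is formaldehyde, with its new double bond between C4 and O5. The other is an amino-substituted ketenimine, in which C6 now bears double bonds to C1 and to the imine nitrogen, and C1 now bears the amino group, one hydrogen and the double bond to C6. On geometries from B3LYP-D3(BJ)/def2-SVP throughout: electronic energies in the gas phase, with barriers from the minimum at the reactant end of the path. This step's barrier is 56.4 kcal/mol at B3LYP-D3(BJ)/def2-SVP and 65.2 kcal/mol at ωB97M-V/def2-TZVP: it moves by +8.8 kcal/mol. Over 99 steps of the class, computed alike, that change has a median of +3.8 kcal/mol; its middle eight tenths run from +1.7 kcal/mol to +5.4 kcal/mol: this step lies over the upper end of that span. To estimate the barrier at ωB97M-V/def2-TZVP of a next step computed alike, take its barrier at B3LYP-D3(BJ)/def2-SVP, add the median of the class and keep 2.1 kcal/mol as allowance; eight of ten or more of the counted steps lay inside. Taken as it is, this step's barrier at B3LYP-D3(BJ)/def2-SVP misses the one at ωB97M-V/def2-TZVP by 8.8 kcal/mol; the sum with the median, 60.2 kcal/mol, is 5.0 kcal/mol off, outside the allowance. The 99 steps counted include this step.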